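Through which bonds, and over what barrier, does the step `C[N-:1][N+:9]#[C:4]C(F)(F)F.C[C@@H](C(F)(F)F)[CH:2]=[O:7]>>C[C@@H](C(F)(F)F)[C@H:2]1[N:1](C)[N:9]=[C:4](C(F)(F)F)[O:7]1` run?

Start from the frontier orbitals of the two molecules. Partner A is `C[N-:1][N+:9]#[C:4]C(F)(F)F`, which bears N1, C4 and N9, and partner B is `C[C@H]([CH:2]=[O:7])C(F)(F)F`, which bears C2 and O7. The calculation places the HOMO of partner A at -7.0 eV at B3LYP-D3(BJ)/def2-SVP and the LUMO of partner A at -1.5 eV at B3LYP-D3(BJ)/def2-SVP. Partner B has the HOMO of partner B at -7.6 eV at B3LYP-D3(BJ)/def2-SVP and the LUMO of partner B at -1.4 eV at B3LYP-D3(BJ)/def2-SVP. Which pairing of an occupied with an empty orbital lies closer? Here the gap from the HOMO of partner B to the LUMO of partner A at B3LYP-D3(BJ)/def2-SVP, 6.2 eV, is larger than the gap from the HOMO of partner A to the LUMO of partner B at B3LYP-D3(BJ)/def2-SVP, 5.7 eV.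

The step drawn here, read from left to right, is a 1,3-dipolar cycloaddition of a nitrile imine to a carbonyl group.

The drawing tells what has to change. Two bonds form: C4-O7 and N1-C2. They join the two ends of partner A to the carbonyl group of partner B, with N1 going to the carbon C2 and C4 going to the oxygen O7. The product is a five-membered ring. O7-C2 drops to a single bond, and C4-N9, drawn triple in partner A, is drawn double in the product. C4 carries a trifluoromethyl group and N1 a methyl group. C2 keeps its hydrogen and is joined to a carbon bearing a methyl group and a trifluoromethyl group.

How long are the new bonds at the saddle point, and how far have they come? The optimised structure has lengths of 2.07 Å for C4-O7 and 2.16 Å for N1-C2 at the transition state. The ring of the product has C4-O7 measuring 1.36 Å at the product end of the path and N1-C2 measuring 1.47 Å. Charges are IAO charges and bond orders are Wiberg bond orders in the IAO basis, at B3LYP-D3(BJ)/def2-SVP. Here C4-O7 has made 24% of its change in bond order at the transition state, and N1-C2 has made 30% of its change in bond order. The bonds present in the partners stand at C4-N9 with a bond order of 1.98, O7-C2 with a bond order of 1.61 and N1-N9 with a bond order of 1.50.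

Where on the path does this structure lie, and does the change run in one stage or in several? The two forming bonds have made 27% of their change in bond order on average, and this is an early transition state. In the calculation, along the path the bonds change in one stage.

Which partner gives electrons on the way there? Partner A has given up 0.12 e of charge at the transition state, and partner B has taken up 0.12 e of charge at the transition state.

What does it cost to bend each partner into shape? What follows is electronic energy at ωB97M-V/def2-TZVP on geometries from B3LYP-D3(BJ)/def2-SVP in the gas phase wherever nothing else is named, with each barrier counted from the complex of the two partners. For the bending itself, the electronic distortion energy of partner B at B3LYP-D3(BJ)/def2-SVP in the gas phase, 6.4 kcal/mol, is smaller than that of partner A, 15.7 kcal/mol. Set against that cost, the calculation finds an electronic interaction energy of -21.8 kcal/mol between the two distorted partners at the transition state at B3LYP-D3(BJ)/def2-SVP in the gas phase.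

How high is the barrier? The step has a barrier in electronic energy above the complex of the two partners at ωB97M-V/def2-TZVP//B3LYP-D3(BJ)/def2-SVP in the gas phase that comes to 11.2 kcal/mol.

Where does the step end? The ring closes with a reaction energy in electronic energy between the minima at the two ends of the path at ωB97M-V/def2-TZVP//B3LYP-D3(BJ)/def2-SVP in the gas phase that comes to -55.0 kcal/mol.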